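`C[Si](C)(C)Cc1ccc[n:6][c:8]1[N:4]=[N+:1]=[N-:2]>>C[Si](C)(C)Cc1ccc[n:6]2[c:8]1[n:4][n:1][n:2]2`

`c1cc(-c2ccoc2)[c:8]([N:4]=[N+:1]=[N-:2])[n:6]c1>>c1cc(-c2ccoc2)[c:8]2[n:4][n:1][n:2][n:6]2c1`

The two reactions drawn here belong to one class: read from left to right, each is an azide-tetrazole ring closure.

The single change between the two structures is one substituent: the (trimethylsilyl)methyl member carries a (trimethylsilyl)methyl group on the pyridine ring, and the 3-furyl member carries a 3-furyl group at the same ring position. In the (trimethylsilyl)methyl member, a methylene carbon joins the ring to a silicon atom bearing three methyl groups; in the 3-furyl member, a carbon of a furan ring is bonded directly to the pyridine ring. Everything else is shared. Each reactant is a pyridine with an azide group on C8, the ring carbon bonded to the ring nitrogen N6. The azide chain runs from N4, bonded to C8, through N1 to the terminal N2. In both reactions one new bond is drawn, N6-N2, and no bond breaks. This bond closes a five-membered ring of N6, C8, N4, N1 and N2. C8-N4 gains double-bond character. The changed group stands on the ring carbon bonded to C8; that carbon lies outside the new ring and neither gains nor loses a bond. Each product is a tetrazole fused to the pyridine ring, the two rings sharing N6 and C8, and it keeps the substituent of its reactant.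

Electronic energy and the gas phase apply to every barrier here; the two barriers have the same kind of zero: the reactant at its lowest located minimum; a gap is called only where it is larger than 1.0 kcal/mol; the geometries come from B3LYP-D3(BJ)/def2-SVP for both levels. The (trimethylsilyl)methyl member's barrier stands at 20.6 kcal/mol and the 3-furyl member's at 19.0 kcal/mol at B3LYP/def2-SVP; the 3-furyl member's is the lower by 1.6 kcal/mol. At B3LYP-D3(BJ)/def2-SVP one finds a barrier of 20.0 kcal/mol for the (trimethylsilyl)methyl member and of 18.4 kcal/mol for the 3-furyl member: the two lie 1.6 kcal/mol apart, and the 3-furyl member has the lower barrier. Going from B3LYP/def2-SVP to B3LYP-D3(BJ)/def2-SVP, the barrier of the (trimethylsilyl)methyl member moves by -0.6 kcal/mol, that of the 3-furyl member by -0.6 kcal/mol; the gap, the 3-furyl member's barrier less the (trimethylsilyl)methyl member's, stays at -1.6 kcal/mol: unchanged to the tenth. Among 424 counted pairs that 368 reactions of the class form, by size, the median move is 0.6 kcal/mol for a barrier and 0.1 kcal/mol for a gap, and eight gaps of ten move by 0.1 kcal/mol or less; 86 of the pairs have a gap that is called at B3LYP/def2-SVP: at B3LYP-D3(BJ)/def2-SVP the order is kept in 79 of these, turned round in none and too close to call in 7; this pair is one of those counted. With a further pair of the class in view, carry the gap over from B3LYP/def2-SVP to B3LYP-D3(BJ)/def2-SVP unchanged and allow 0.1 kcal/mol, which covers eight cases of ten; a barrier by itself moves by 0.6 kcal/mol in the median, at least twice as far as a gap (0.1 kcal/mol); none of these numbers says how accurate either level is. This pair's gap moves by 0.0 kcal/mol, within the allowance of 0.1 kcal/mol; and the order stands: the lower barrier is the 3-furyl member's at B3LYP/def2-SVP and at B3LYP-D3(BJ)/def2-SVP.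

How often such an estimate holds was counted on some computed cases of the class; for further cases it may hold less often.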